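In `C[Si](C)(C)C[CH2:5][C:4][N:6](C)C>>C[Si](C)(C)C/[CH:5]=[CH:4]/[N:6](C)C` two bonds to hydrogen have to change. H5-C4 forms. H5-C5 breaks. The step drawn here, read from left to right, is a 1,2-shift of hydrogen in a singlet carbene. The left-hand species, `C[N:6](C)[C:4][CH2:5]C[Si](C)(C)C`, is the carbene, and the right-hand species, `C[N:6](C)/[CH:4]=[CH:5]/C[Si](C)(C)C`, is an enamine. Reactant and product are isomers: no atom enters or leaves, and neither species carries a formal charge or holds a ring. Read along the chain of the reactant, a trimethylsilyl group stands on a methylene carbon, the methylene carbon stands on C5, C5 is joined to C4, and C4 is joined to N6, which carries two methyl groups. C4 is the carbene centre: as drawn it has two neighbours, C5 and N6, and bears no hydrogen. C5 is a saturated carbon with four neighbours: C4, the methylene carbon, H5 and one further hydrogen without a label. H5 starts on C5 and ends on C4, the atom bonded to C5 in the chain. In the product C4 has three neighbours, namely C5, N6 and the former H5, and C5 also has three, namely C4, the methylene carbon and the unnamed hydrogen. C5-C4 rises to a double bond, the one double bond of the product. N6-C4 is drawn as a single bond on both sides of the arrow, and the dimethylamino group stays on C4. The groups at the reacting atoms are therefore these: the dimethylamino group on the carbene carbon, and the trimethylsilylmethyl group on the carbon that gives up H5. The silicon atom is bonded to neither reacting carbon: the methylene carbon stands between it and C5. That methylene carbon keeps its two hydrogens. In the drawn product the dimethylamino group and the trimethylsilylmethyl group lie on opposite sides of the double bond, in a trans arrangement. Energies are electronic, at B3LYP-D3(BJ)/def2-SVP in the gas phase, counted from the minimum at the reactant end of the path; how far a bond has come means the share made of its change in Wiberg bond order between the path's two ends. 28.1 kcal/mol up to the saddle point, -33.3 kcal/mol from end to end of the path. At the saddle point H5-C4 measures 1.28 Å (bond order 0.50) and H5-C5 measures 1.38 Å (bond order 0.41). On the mean the two forming and breaking bonds have come 54% of their way at the saddle point; the 74 steps of its class computed alike show a median of 48%, eight of ten between 38% and 52%: this step lies over the upper end of that span. Halved at the median of their reaction energies, -53.6 kcal/mol, these steps show a median of 44% at the saddle points of the more downhill half and of 51% in the other half: in this class the bonds have come less far at the saddle points of the more downhill steps; this step is of the less downhill half. Three classes, computed alike and ordered by their median reaction energies, each with that median and, behind it, the median of how far the bonds have come at its saddle points: this step's own class, 74 steps: -53.6 kcal/mol, 48%; 75 steps of the kind a transfer of two hydrogens from formic acid to an imine, drawn as one step: -19.4 kcal/mol, 50%; 48 steps of the kind a Nazarov cyclisation: -4.2 kcal/mol, 43%. In this step's class the bonds have come within 10 points of the class's median in eight of ten or more of the steps: so much to allow for on a next step of the class; less far the more downhill that next step is.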